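`CC(=O)[C:5]#[N+:3][O-:1].CS(=O)(=O)[C:8]#[N:6]`

How high is the barrier for this step, and how much does that number depend on the level of theory?

Two bonds have to be made, C5-N6 and O1-C8, in `CC(=O)[C:5]#[N+:3][O-:1].CS(=O)(=O)[C:8]#[N:6]>>CC(=O)[c:5]1[n:3][o:1][c:8](S(C)(=O)=O)[n:6]1`. Nothing has to be broken outright: the left side has the chain C5, N3, O1 in one molecule and the pair C8, N6 in the other, and each of these links is still there on the right. C5-N3 and N6-C8 are drawn triple on the left and as ring bonds on the right. C5 carries the acetyl group and C8 carries the methylsulfonyl group, and both groups sit on the new ring of five atoms: O1, N3, C5, N6 and C8.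

The step drawn here, read from left to right, is a 1,3-dipolar cycloaddition of a nitrile oxide to a cyano group.

At the saddle point the reacting atoms form a ring of five atoms. That saddle point and the minima on both sides were optimised at B3LYP-D3(BJ)/def2-SVP, and every other level here is a single point on those geometries. Two questions are open. How high does the saddle point stand above the separated molecules at the geometry's own level, and what do the other levels give on those geometries?

Unless the sentence names something else, read every energy as electronic energy at B3LYP-D3(BJ)/def2-SVP in the gas phase and every barrier as measured from the separated molecules.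

In the calculation, the optimised saddle point carries a barrier that comes to 4.7 kcal/mol in electronic energy above the separated molecules at B3LYP-D3(BJ)/def2-SVP in the gas phase. The first single point gives a barrier that comes to 8.3 kcal/mol in electronic energy above the separated molecules at B3LYP-D3(BJ)/def2-TZVP//B3LYP-D3(BJ)/def2-SVP in the gas phase. The second one brings a barrier that comes to 12.0 kcal/mol in electronic energy above the separated molecules at M06-2X/def2-TZVP//B3LYP-D3(BJ)/def2-SVP in the gas phase. The third one yields a barrier that comes to 8.8 kcal/mol in electronic energy above the separated molecules at ωB97X-D/def2-SVP//B3LYP-D3(BJ)/def2-SVP in the gas phase.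

Now the two ends of the path. What separates the starting molecules from the product? The geometry's own level puts it at a reaction energy of -56.8 kcal/mol in electronic energy between the separate, relaxed molecules of the two sides at B3LYP-D3(BJ)/def2-SVP in the gas phase. Next comes a reaction energy of -51.3 kcal/mol in electronic energy between the separate, relaxed molecules of the two sides at B3LYP-D3(BJ)/def2-TZVP//B3LYP-D3(BJ)/def2-SVP in the gas phase. The second single point brings a reaction energy of -59.0 kcal/mol in electronic energy between the separate, relaxed molecules of the two sides at M06-2X/def2-TZVP//B3LYP-D3(BJ)/def2-SVP in the gas phase. The third one yields a reaction energy of -63.2 kcal/mol in electronic energy between the separate, relaxed molecules of the two sides at ωB97X-D/def2-SVP//B3LYP-D3(BJ)/def2-SVP in the gas phase.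

That leaves your second question, how far each barrier stands from the one at the geometry's own level, and we take the levels in the same sequence. For the first single point, from B3LYP-D3(BJ)/def2-SVP to B3LYP-D3(BJ)/def2-TZVP//B3LYP-D3(BJ)/def2-SVP the barrier, counted from the separated molecules, rises by 3.6 kcal/mol; both barriers are in electronic energy in the gas phase. For the second, from B3LYP-D3(BJ)/def2-SVP to M06-2X/def2-TZVP//B3LYP-D3(BJ)/def2-SVP the barrier, counted from the separated molecules, rises by 7.3 kcal/mol; both barriers are in electronic energy in the gas phase. For the third, from B3LYP-D3(BJ)/def2-SVP to ωB97X-D/def2-SVP//B3LYP-D3(BJ)/def2-SVP the barrier, counted from the separated molecules, rises by 4.1 kcal/mol; both barriers are in electronic energy in the gas phase.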